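Picture what the forecaster had in hand: the drawn reactant `C/[C:1](=[N:3]/[C-:7]=[NH2+])[CH2:5][CH2:2]C`, the drawn product `C[C:1](/[N:3]=[C:7](/N)[CH2:2]C)=[CH2:5]`, the list of bonds that change, and the method to be used. What did it lack? Every number of the calculation.

Read the drawings with me. In the reactant C7 carries a formal negative charge and sits between N3 and a nitrogen that carries a formal positive charge. C1 is double-bonded to N3 and bears a methyl group and the methylene C5. C5 is bonded to C2, the methylene of an ethyl group. In the product neither formal charge is drawn. What has to change between the two drawings? C2-C5 breaks and C2-C7 forms, so the ethyl group sits on a new carbon. C1-C5 and N3-C7 rise to double bonds, and C1-N3 and the bond from C7 to its other nitrogen drop to single bonds. Count the reacting atoms C2, C5, C1, N3 and C7, and you have a ring of five atoms at the transition state.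

How did the reasoning go from there? The forecaster reasoned that no ionic intermediate was drawn, so that the ethyl carbon would be shared between its old and its new partner in one cyclic arrangement. It pictured the migrating carbon about equally distant from both partners, with both partial bonds stretched beyond ordinary bonds. The forecaster judged that bonding would be about evenly divided between the two, and so it expected a central transition state. The new contact was expected to be slightly the longer of the two. On the barrier, the forecaster argued that the formally negative C7 would act as an internal nucleophile and would ease the bond formation. It thought, mistakenly, that the neighbouring imine would take up whatever electron deficiency developed on C5; an imine attached through its carbon is a π acceptor, suited to taking up excess electron density. The forecaster reasoned that moving a saturated carbon around so small a ring would nevertheless demand distortion and a loss of bonding, so that the barrier should come out high despite these aids.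

Now the calculation, geometry before energy. The saddle point shows 2.20 Å for C2-C5 and 2.31 Å for C2-C7 at the transition state. A word on definitions: charges are IAO charges and bond orders are Wiberg bond orders in the IAO basis, at B3LYP-D3(BJ)/def2-SVP on the data set's geometries. For the two bonds to the migrating carbon the calculation gives a C2-C5 bond order of 0.47 at the transition state and a C2-C7 bond order of 0.38. And the two bonds at C1? There the calculation gives a C1-C5 bond order of 1.40 and a C1-N3 bond order of 1.37. On the pair that forms and breaks: on average the two forming and breaking bonds stand at 47% of their change in bond order. Where does the charge sit? The calculation puts -0.25 e on C2, -0.31 e on C5 and 0.09 e on C7.

Before any energy, the convention: unless something else is named, an energy here is an electronic energy at B3LYP-D3/TZVP in the gas phase, and a barrier is counted from the reactant as the data set optimised it on its own. The saddle point and the energies, at B3LYP-D3/TZVP, come from the RGD1 data set, which assigned the saddle point to this reaction with a trained classifier and reports no path followed from it at a DFT level; ours, on the data set's geometries, are the bond orders and charges, at B3LYP-D3(BJ)/def2-SVP. The data set lists this step in the opposite direction: the side told here as the reactant is the one that it lists as the product, and the barrier told here is counted from the data set's own energies of the saddle point and of that side. How high is the climb? The calculation gives a barrier in electronic energy at B3LYP-D3/TZVP in the gas phase (above the reactant as the data set optimised it on its own) that comes to 54.1 kcal/mol. For the two sides set against each other it gives a reaction energy in electronic energy at B3LYP-D3/TZVP in the gas phase (between the molecules of the two sides, each as the data set optimised it on its own) that comes to -25.1 kcal/mol. The way back meets a 79.2 kcal/mol reverse barrier in electronic energy at B3LYP-D3/TZVP in the gas phase (above the product as the data set optimised it on its own).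

Now go through the items one at a time. On the breaking bond: the blind forecast of 2.20 Å for C2-C5 at the transition state was exactly right, which counts as a hit. On the forming bond: the forecast of 2.30 Å for C2-C7 was 0.01 Å too short, which counts as a hit. On the position of the saddle point: the blind forecast that the transition state would be central holds: the saddle point is central. On the barrier: the blind forecast of 41.0 kcal/mol for the barrier in electronic energy at B3LYP-D3/TZVP in the gas phase (above the reactant as the data set optimised it on its own) was 13.1 kcal/mol too low.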